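Note to self, groups first, straight off the drawing: `C[Si:3](C)(C)[O:1]/[CH:8]=[CH:7]\[C:6](c1ncco1)=[O:2]>>C[Si:3](C)(C)[O:2]/[C:6](c1ncco1)=[CH:7]\[CH:8]=[O:1]`. Si3 carries three methyl groups and sits on O1. O1 sits on C8, an alkene carbon with one hydrogen. C7, its double-bond partner, also has one hydrogen. C6 is a ketone carbon: O2 is double-bonded to it, C7 is on one side, and on the other is an oxazole ring, a five-membered ring with one nitrogen and one oxygen, attached through the ring carbon that lies between those two heteroatoms. Across the C7-C8 double bond, O1 and C6 are drawn cis.

The step drawn here, read from left to right, is a 1,5-shift of a silyl group between the two oxygens of a silyl enol ether of a 1,3-dicarbonyl compound.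

Now the bookkeeping. Reactant and product are isomers, and neither is drawn with a formal charge. The chain linking the two oxygens runs O1, C8, C7, C6, O2: five atoms. Silicon starts at one end of that chain and finishes at the other. At Si3, O2-Si3 forms and O1-Si3 breaks, and the three methyl groups stay on silicon. Along the chain, every bond changes its drawn order. C8-O1 rises to a double bond, and O2-C6 drops to a single bond. C6-C7 rises to a double bond, and C7-C8 drops to a single bond. The oxazole ring appears in none of these changes; it stays attached to C6 throughout.

New in the product `C[Si:3](C)(C)[O:2]/[C:6](=[CH:7]\[CH:8]=[O:1])c1ncco1`: an aldehyde at C8, and a silyl enol ether with C6 as its oxygen-bearing carbon, O2 and C8 drawn cis across the new double bond.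

B3LYP-D3(BJ)/def2-SVP for energies, geometries and harmonic frequencies alike, an ideal gas at 298.15 K and 1 atm; in this class one molecule passes through the saddle point, and barriers count from the reactant at its lowest located minimum.

Added here are the changes in zero-point energy and thermal enthalpy and the entropy term, which is minus the temperature times the change in entropy.

In electronic energy 12.0 kcal/mol, in free energy 13.9 kcal/mol: this reaction's correction comes to +1.9 kcal/mol.

By itself the entropy term is +2.8 kcal/mol: on one molecule's way to the saddle point, translation and nearly all rotation stay as they were.

Over 106 counted reactions of the class: a median of +1.2 kcal/mol, +0.4 kcal/mol to +2.2 kcal/mol for four in five; here it lies inside that range.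

Adding 1.2 kcal/mol to the electronic barrier of each of these reactions gave the one in free energy to within 1.0 kcal/mol in at least four cases in five: the margin to keep.

For this reaction the sum is 13.2 kcal/mol, the computed barrier 13.9 kcal/mol: a gap of 0.7 kcal/mol, inside the margin.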